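`[CH:3]#[N+:8][O-:5].CC[C:2](C(C)(C)C)=[S:1]>>CC[C@:2]1(C(C)(C)C)[O:5][N:8]=[CH:3][S:1]1`

`Cl[C:3]#[N+:8][O-:5].CC[C:2](C(C)(C)C)=[S:1]>>CC[C@:2]1(C(C)(C)C)[O:5][N:8]=[C:3](Cl)[S:1]1`

The pair shown is made of two reactions of a single class: from left to right as drawn, a 1,3-dipolar cycloaddition of a nitrile oxide to a thiocarbonyl group each time.

Same in both: the thiocarbonyl partner, `CC[C:2](C(C)(C)C)=[S:1]`, with S1 double-bonded to C2, and C2 carrying an ethyl group and a tert-butyl group. Note to self: the hydrogen member is the reaction drawn first, the chloro member the one drawn second. On the left of each stand two separate molecules: that partner and a nitrile oxide, a chain of C3, N8 and O5 with C3 triple-bonded to N8, a formal plus on N8 and a formal minus on O5. On the right of each stands one molecule, a ring of five atoms running C2, O5, N8, C3, S1 and back to C2. Two bonds are new on the right: C3-S1 and O5-C2. Nothing breaks as drawn. S1-C2 drops to a single bond. C3-N8 is triple on the left and double on the right. The formal charges on N8 and O5 are absent on the right. The one changed group sits on C3: a hydrogen atom in the hydrogen member, a chlorine atom in the chloro member. C3 is an atom whose bonds change, and the group stands directly on it on both sides: on the nitrile oxide carbon at the left, on the ring carbon between N8 and S1 at the right.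

For both members the reaction energy is taken between the separate, relaxed molecules of the two sides, right-hand side less left-hand side; neither the kind of energy nor the level changes: each number is an electronic reaction energy at B3LYP-D3(BJ)/def2-SVP; which member has the lower, that is the more negative, reaction energy is said only for differences above 1.0 kcal/mol; in the solvent model no structure is relaxed again: reactants and products stand as optimised in the gas phase. Taken in the gas phase, the reaction energy is -42.5 kcal/mol in the hydrogen member's case and -50.7 kcal/mol in the chloro member's: a difference of 8.2 kcal/mol, and the chloro member lies lower. For the reaction energy in a conductor-like polarizable continuum model of toluene the calculation returns -41.2 kcal/mol for the hydrogen member and -49.5 kcal/mol for the chloro member; the chloro member's reaction energy is the lower of the two, by 8.3 kcal/mol. The chloro member's reaction energy less the hydrogen member's equals the energy of an exchange on paper, in which the chloro member's reaction runs forwards and the hydrogen member's backwards. The shifts from the gas phase to the conductor-like model of toluene are +1.3 kcal/mol (the hydrogen member) and +1.2 kcal/mol (the chloro member): the difference goes from -8.2 kcal/mol to -8.3 kcal/mol, a change of 0.1 kcal/mol. In this class, where 83 pairs of 59 reactions are counted, signs aside, the median is 1.0 kcal/mol for a reaction energy's shift and 0.1 kcal/mol for a difference's change, and 0.5 kcal/mol bounds the change in eight pairs out of ten; a lower member can be named in the gas phase in 55 pairs: in the conductor-like model of toluene the same member is lower in 53, the other in none, and the call is too close in 2; that count includes this pair. For one more pair from the class, no correction is applied: the difference in the gas phase is taken over in the conductor-like model of toluene, and eight times out of ten that misses by 0.5 kcal/mol or less; the ranking is kept in 53 of 55 ranked pairs; one reaction energy alone shifts by 1.0 kcal/mol in the median, at least double the 0.1 kcal/mol of a difference; whether the continuum model is right in itself, these counts do not say. Carried over unchanged, this pair's difference would be off by 0.1 kcal/mol, within the 0.5 kcal/mol allowed; the ranking is the same both times: the chloro member lies lower in the gas phase and in the conductor-like model of toluene.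

How often such an estimate holds was counted on some computed cases of the class; for further cases it may hold less often.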